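In `Fc1cc(F)cc(/[CH:9]=[CH:1]/[CH2:6][B:8](Cl)Cl)c1` C9 carries a 3,5-difluorophenyl group and is joined by a double bond to C1, and C1 is bonded to the methylene carbon C6, which bears the dichloroboryl group with boron B8. The second member, `C[Si](C)(C)/[CH:9]=[CH:1]/[CH2:6][B:8](Cl)Cl`, has the same chain and the same boryl group, with a trimethylsilyl group on C9 in place of the aryl ring. The one change sits on an atom that gains a bond, at the end of the chain opposite the boron. Both members undergo the same kind of shift, as in `Fc1cc(F)cc(/[CH:9]=[CH:1]/[CH2:6][B:8](Cl)Cl)c1>>Fc1cc(F)cc([C@H:9]([CH:1]=[CH2:6])[B:8](Cl)Cl)c1`. B8-C9 forms and B8-C6 breaks, while C1-C9 drops to a single bond and C6-C1 rises to a double bond.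

The forecaster pictured a bridged transition state in which boron would interact with all three allyl carbons at once. The forecaster reasoned that an electron-poor boron would leave negative charge on the allyl fragment, and that C9 would be the site where a substituent could help. Delocalization of that charge into the fluorinated ring should stabilize the transition state well, and the forecaster judged that the ring would keep much of its conjugation there. The forecaster judged the trimethylsilyl group to be a weaker stabilizer of that charge, and it expected less help for the transition state. The forecaster expected the lower barrier for the 3,5-difluorophenyl member, and it guessed a figure for the gap.

The level is ωB97M-V/def2-TZVP//B3LYP-D3(BJ)/def2-SVP in the gas phase and the energies are given in electronic energy, unless something else is named; a barrier is counted from the reactant at its lowest located minimum. The blind forecast that the 3,5-difluorophenyl member would have the lower barrier does not hold: the barrier in electronic energy above the reactant at its lowest located minimum at ωB97M-V/def2-TZVP//B3LYP-D3(BJ)/def2-SVP in the gas phase for the trimethylsilyl member, 19.0 kcal/mol, is lower than that for the 3,5-difluorophenyl member, 22.6 kcal/mol. On the size of the gap, the blind forecast of 2.0 kcal/mol for the gap by which the 3,5-difluorophenyl member would lie below the other, both barriers taken in electronic energy above the reactant at its lowest located minimum at ωB97M-V/def2-TZVP//B3LYP-D3(BJ)/def2-SVP in the gas phase, came out 5.6 kcal/mol too large. Read from one member to the other, the barrier in electronic energy above the reactant at its lowest located minimum at ωB97M-V/def2-TZVP//B3LYP-D3(BJ)/def2-SVP in the gas phase of the 3,5-difluorophenyl member lies 3.6 kcal/mol above that of the trimethylsilyl member.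

Now each transition state in turn. Bond orders are Wiberg bond orders in the IAO basis, at B3LYP-D3(BJ)/def2-SVP. The varied group stands on C9, the atom that takes up boron. The bond to ask about next is B8-C9. The share of its change in bond order that B8-C9 has made at the transition state of the 3,5-difluorophenyl member, 65%, is larger than that at the transition state of the trimethylsilyl member, 58%. At the other end of the chain stands B8-C6. The two members are about the same in the share of its change in bond order that B8-C6 has made and the synchronicity, all at the transition state. Over both bonds, the mean share of their change in bond order that the two forming and breaking bonds have made at the transition state of the trimethylsilyl member, 50%, is smaller than that at the transition state of the 3,5-difluorophenyl member, 56%. Within the aryl member, B8-C9 is further along than B8-C6 at the transition state of the 3,5-difluorophenyl member. Within the silyl member, B8-C9 is further along than B8-C6 at the transition state of the trimethylsilyl member. Along the path, the transition state is central in both members.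

At the end of the step, the reaction energy in electronic energy between the separate, relaxed molecules of the two sides at ωB97M-V/def2-TZVP//B3LYP-D3(BJ)/def2-SVP in the gas phase for the 3,5-difluorophenyl member, 4.6 kcal/mol, is higher than that for the trimethylsilyl member, -4.9 kcal/mol. Finally, for the level of the geometries, the barrier in electronic energy above the reactant at its lowest located minimum at B3LYP-D3(BJ)/def2-SVP in the gas phase for the trimethylsilyl member, 21.2 kcal/mol, is lower than that for the 3,5-difluorophenyl member, 26.2 kcal/mol.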